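`C/[N+:7]([CH2-:6])=[CH:5]\[C:4](C)=O.C[C:9](CC#N)=[CH2:3]`

A single group separates the two reactions: the substituent on C5 is acetyl in one member and vinyl in the other. The acetyl member is drawn as `C/[N+:7]([CH2-:6])=[CH:5]\[C:4](C)=O.C[C:9](CC#N)=[CH2:3]>>C[N:7]1[CH2:6][CH2:3][C@:9](C)(CC#N)[C@H:5]1[C:4](C)=O`, the vinyl member as `C=C/[CH:5]=[N+:7](\C)[CH2-:6].C[C:9](CC#N)=[CH2:3]>>C=C[C@H:5]1[N:7](C)[CH2:6][CH2:3][C@:9]1(C)CC#N`. The alkene `[CH2:3]=[C:9](C)CC#N` is common to both. In each reaction two bonds form, C5-C9 and C6-C3, and a ring of five atoms closes through N7. The varied group sits directly on a reacting atom, C5, which gains a bond to C9. C6, the other terminus of the dipole, bears two hydrogens in both members.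

Three questions are open. How high is the barrier in each member? Does the bond at the substituted carbon differ between them at the transition state? And does the bond at the other terminus, two atoms away across N7, differ?

Energies are given in electronic energy at ωB97M-V/def2-TZVP//B3LYP-D3(BJ)/def2-SVP in the gas phase and a barrier is counted from the separated molecules, unless something else is named. In the calculation, from the vinyl member to the acetyl member the barrier in electronic energy above the separated molecules at ωB97M-V/def2-TZVP//B3LYP-D3(BJ)/def2-SVP in the gas phase goes up by 5.4 kcal/mol, from -2.2 kcal/mol to 3.2 kcal/mol.

Now the transition states, taken bond by bond. The bond orders are of Wiberg's kind, in the IAO basis, at B3LYP-D3(BJ)/def2-SVP. Their shape is endo in the vinyl member, and endo and s-cis in the acetyl member. The inquiry begins at the carbon that carries the group, with C5-C9. The two members are about the same in the C5-C9 distance and the share of its change in bond order that C5-C9 has made, all at the transition state. Attention then moves to the other new bond, C6-C3. Across the dipole, C6-C3 at the transition state of the acetyl member, 2.16 Å, is shorter than that bond at the transition state of the vinyl member, 2.29 Å. For the same bond, the share of its change in bond order that C6-C3 has made at the transition state of the vinyl member, 33%, is smaller than that at the transition state of the acetyl member, 40%. Inside each member the two distances can also be set against each other: C5-C9 at the transition state of the vinyl member, 2.60 Å, is longer than C6-C3, 2.29 Å, and C6-C3 at the transition state of the acetyl member, 2.16 Å, is shorter than C5-C9, 2.60 Å. For the path as a whole, the transition state is early in both members.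

Where does each step end? Both end in a five-membered ring, `CC(=O)[C@H]1N(C)CC[C@]1(C)CC#N` for the acetyl member and `C=C[C@H]1N(C)CC[C@]1(C)CC#N` for the vinyl member. For these two ring closures, the reaction energy in electronic energy between the separate, relaxed molecules of the two sides at ωB97M-V/def2-TZVP//B3LYP-D3(BJ)/def2-SVP in the gas phase for the vinyl member, -70.4 kcal/mol, is lower than that for the acetyl member, -60.3 kcal/mol.

Does the barrier go along with the C6-C3 distance at the transition state?

In this pair the lower barrier in electronic energy above the separated molecules at ωB97M-V/def2-TZVP//B3LYP-D3(BJ)/def2-SVP in the gas phase goes with the longer C6-C3 distance at the transition state.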